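`Cl[C:1]([CH:2]=[CH2:5])=[CH2:9].O=C/[CH:6]=[CH:7]/C(F)(F)F>>O=C[C@@H:6]1[CH2:5][CH:2]=[C:1](Cl)[CH2:9][C@H:7]1C(F)(F)F`

`Cl[C:1]([CH:2]=[CH2:5])=[CH2:9].O=C/[CH:6]=[CH:7]/c1ccco1>>O=C[C@@H:6]1[CH2:5][CH:2]=[C:1](Cl)[CH2:9][C@H:7]1c1ccco1`

Each of the two reactions drawn here, read from left to right, is a Diels-Alder reaction.

The single change between the two structures is the group on C7: the trifluoromethyl member carries a trifluoromethyl group there, and the 2-furyl member carries a furan ring joined through the ring carbon next to its oxygen. This group sits directly on C7, a reacting atom. The diene is the same in both members: a chlorobutadiene, in which C1 bears the chlorine and is doubly bonded to the methylene end C9, while C2 is doubly bonded to the methylene end C5. Each dienophile is an unsaturated aldehyde with a C6-C7 double bond and its formyl group on C6. Two bonds form, C5-C6 and C9-C7, and no bond breaks. C6-C7, C5-C2 and C1-C9 each drop to a single bond, and C2-C1 rises to a double bond. Each product is a cyclohexene whose six-membered ring runs through C1, C2, C5, C6, C7 and C9. Chlorine stays on the ring double bond at C1, the formyl group stays on C6, and the member's own group stays on the neighbouring atom C7.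

The numbers compared are electronic energies at B3LYP-D3(BJ)/def2-SVP; gaps of 1.0 kcal/mol or less are left uncalled; the energies in both media rest on the geometries optimised in the gas phase; the zero of both barriers is the separated molecules.

In the gas phase, the trifluoromethyl member has a barrier of 6.7 kcal/mol and the 2-furyl member one of 12.3 kcal/mol; the gap is 5.6 kcal/mol, and the lower barrier is the trifluoromethyl member's.

For the trifluoromethyl member the barrier in a conductor-like polarizable continuum model of acetonitrile is 7.6 kcal/mol, for the 2-furyl member it is 14.1 kcal/mol, a gap of 6.5 kcal/mol with the trifluoromethyl member as the lower.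

Between the gas phase and the conductor-like model of acetonitrile the two barriers move by +0.9 kcal/mol (the trifluoromethyl member) and +1.8 kcal/mol (the 2-furyl member); with its sign, as the 2-furyl member's barrier less the trifluoromethyl member's, the gap reads +5.6 kcal/mol and then +6.5 kcal/mol: a move of 0.9 kcal/mol.

Across 3,459 counted pairs of 3,704 reactions in this class, a single barrier moves by a median of 0.8 kcal/mol, the gap of a pair by a median of 0.4 kcal/mol, signs left aside; eight of ten gaps stay within 1.0 kcal/mol; counted over the 2,014 pairs whose gap is called in the gas phase: the same order in the conductor-like model of acetonitrile in 1,714, the other order in 3, too close to call in 297; the count takes in this pair too.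

Turning to a further pair of the class, carry the gap over from the gas phase to the conductor-like model of acetonitrile unchanged and allow 1.0 kcal/mol, which covers eight cases of ten; the barriers themselves move at least twice as far: 0.8 kcal/mol in the median against 0.4 kcal/mol; how true the continuum model is lies outside these numbers.

With 0.9 kcal/mol, the move of this pair's gap lies within the allowance of 1.0 kcal/mol; the trifluoromethyl member has the lower barrier in the gas phase and in the conductor-like model of acetonitrile alike: the order holds.

How often such an estimate holds was counted on some computed cases of the class; for further cases it may hold less often.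

The gas-phase barriers are better taken from ωB97M-V/def2-TZVP, which on the same geometries gives 14.7 kcal/mol for the trifluoromethyl member and 18.4 kcal/mol for the 2-furyl member.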